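Let us start with what the drawing gives us. In the nitrone `C=C/[CH:7]=[N+:3](/C)[O-:9]`, C7 carries a vinyl group and a hydrogen, N3 carries a methyl group and the formal positive charge, and O9 holds the formal negative charge. In the alkene `N#CC[CH:6]=[CH2:8]`, C6 carries a cyanomethyl group and C8 is a bare methylene end. The nitrone offers C7 and O9, the alkene offers C6 and C8, so a ring of five atoms closes either way.

That leaves a fork. In `C=C/[CH:7]=[N+:3](/C)[O-:9].N#CC[CH:6]=[CH2:8]>>C=C[C@H:7]1[N:3](C)[O:9][CH2:8][C@@H:6]1CC#N`, C7-C6 and O9-C8 form, and the substituted carbon ends up bonded to carbon. This pair consists of the endo substituted carbon at carbon path, giving `C=C[C@@H]1[C@@H](CC#N)CON1C`, and the exo substituted carbon at carbon path, giving `C=C[C@H]1[C@@H](CC#N)CON1C`. In `C=C/[CH:7]=[N+:3](/C)[O-:9].N#CC[CH:6]=[CH2:8]>>C=C[C@@H:7]1[N:3](C)[O:9][C@@H:6](CC#N)[CH2:8]1`, C7-C8 and O9-C6 form, and the substituted carbon ends up bonded to oxygen. This pair consists of the endo substituted carbon at oxygen path, giving `C=C[C@H:7]1[CH2:8][C@H:6](CC#N)[O:9][N:3]1C`, and the exo substituted carbon at oxygen path, giving `C=C[C@@H:7]1[CH2:8][C@H:6](CC#N)[O:9][N:3]1C`. On all four paths C7-N3 drops to a single bond, and C6-C8 drops to a single bond too.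

What would one expect from the structures alone? The forecaster reasoned that the oxygen end would be the less encumbered one. It reasoned that this end would best accommodate a substituted alkene carbon, since the new bond to oxygen would be the longer one. It reasoned that C6 next to C7 would put the cyanomethyl group and the vinyl group on adjacent ring carbons and would compress the transition state. The cyanomethyl group was thought to be too weakly withdrawing to invert the polarization of the alkene ends. The forecaster judged that both carbon paths would lie above both oxygen paths. The forecaster argued that the endo approach would gain little from a group with no conjugated pi system. It expected that exo would come out below endo for each regiochemistry. The endo carbon path should also press the substituent against the vinyl group, and the forecaster judged that this path would lie highest of all.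

Energies are given in electronic energy at ωB97M-V/def2-TZVP//B3LYP-D3(BJ)/def2-SVP in the gas phase, unless something else is named, and a barrier is counted from the separated molecules. The blind forecast that the barriers would rise in the order the exo substituted carbon at oxygen path, the endo substituted carbon at oxygen path, the exo substituted carbon at carbon path and the endo substituted carbon at carbon path holds as far as the calculation tells them apart: in rising order of the barrier in electronic energy above the separated molecules at ωB97M-V/def2-TZVP//B3LYP-D3(BJ)/def2-SVP in the gas phase: the exo substituted carbon at oxygen path, 13.2 kcal/mol, and the endo substituted carbon at oxygen path, 13.7 kcal/mol, about the same; the endo substituted carbon at carbon path, 14.9 kcal/mol, and the exo substituted carbon at carbon path, 14.9 kcal/mol, about the same.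

Now to what the bonds are doing at the top of each climb. The bond orders are of Wiberg's kind, in the IAO basis, at B3LYP-D3(BJ)/def2-SVP. We take the four saddle points in turn, carbon paths first. C7-C6 stands at 44% of its change in bond order at the transition state of the endo substituted carbon at carbon path, and O9-C8 stands at 46% of its change in bond order. O9-C8 and C7-C6 are about equally far along at the transition state of the endo substituted carbon at carbon path, with a synchronicity of 0.97 at the transition state of the endo substituted carbon at carbon path. Next comes the exo partner: C7-C6 stands at 41% of its change in bond order at the transition state of the exo substituted carbon at carbon path, and O9-C8 stands at 46% of its change in bond order. At the transition state of the exo substituted carbon at carbon path, O9-C8 and C7-C6 are about equally far along, with a synchronicity of 0.95 at the transition state of the exo substituted carbon at carbon path.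

Over to the oxygen paths. C7-C8 stands at 45% of its change in bond order at the transition state of the endo substituted carbon at oxygen path, and O9-C6 stands at 42% of its change in bond order. C7-C8 and O9-C6 are about equally far along at the transition state of the endo substituted carbon at oxygen path, with a synchronicity of 0.97 at the transition state of the endo substituted carbon at oxygen path. Then the exo partner: C7-C8 stands at 43% of its change in bond order at the transition state of the exo substituted carbon at oxygen path, and O9-C6 stands at 40% of its change in bond order. C7-C8 and O9-C6 are about equally far along at the transition state of the exo substituted carbon at oxygen path, with a synchronicity of 0.97 at the transition state of the exo substituted carbon at oxygen path. The transition state is central in all four paths.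

Back to the barriers of the oxygen pair. The barrier in electronic energy above the separated molecules at ωB97M-V/def2-TZVP//B3LYP-D3(BJ)/def2-SVP in the gas phase of the exo substituted carbon at oxygen path and that of the endo substituted carbon at oxygen path lie 0.5 kcal/mol apart, which counts as about the same. The exo substituted carbon at oxygen path and the endo substituted carbon at oxygen path lie too close to name a winner.

The carbon paths come next. The barrier in electronic energy above the separated molecules at ωB97M-V/def2-TZVP//B3LYP-D3(BJ)/def2-SVP in the gas phase of the exo substituted carbon at oxygen path lies 1.7 kcal/mol below that of the exo substituted carbon at carbon path. The barrier in electronic energy above the separated molecules at ωB97M-V/def2-TZVP//B3LYP-D3(BJ)/def2-SVP in the gas phase of the exo substituted carbon at oxygen path lies 1.7 kcal/mol below that of the endo substituted carbon at carbon path. The series as a whole shows a range of 1.7 kcal/mol between the lowest and the highest value of the barrier in electronic energy above the separated molecules at ωB97M-V/def2-TZVP//B3LYP-D3(BJ)/def2-SVP in the gas phase in the series.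

Each path also ends at its own product. In rising order of the reaction energy in electronic energy between the separate, relaxed molecules of the two sides at ωB97M-V/def2-TZVP//B3LYP-D3(BJ)/def2-SVP in the gas phase: the exo substituted carbon at oxygen path, -33.8 kcal/mol, and the endo substituted carbon at oxygen path, -33.4 kcal/mol, about the same; the endo substituted carbon at carbon path, -30.9 kcal/mol; the exo substituted carbon at carbon path, -28.6 kcal/mol.

Does the reaction energy go along with the barrier here?

Among the four paths, in every pair that differs in both, the lower barrier in electronic energy above the separated molecules at ωB97M-V/def2-TZVP//B3LYP-D3(BJ)/def2-SVP in the gas phase goes with the lower reaction energy between the separate, relaxed molecules of the two sides.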